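`Fc1cc(F)cc([C:3]([CH:6]=[C:8]=[O:5])=[O:9])c1.C[C:1]#[CH:2]>>C[c:1]1[o:9][c:3](-c2cc(F)cc(F)c2)[cH:6][c:8](=[O:5])[cH:2]1`

`Fc1cc(F)cc([C:3]([CH:6]=[C:8]=[O:5])=[O:9])c1.CO[C:1]#[CH:2]>>CO[c:1]1[o:9][c:3](-c2cc(F)cc(F)c2)[cH:6][c:8](=[O:5])[cH:2]1`

Each of the two reactions drawn here, read from left to right, is a [4+2] cycloaddition of an alpha-oxoketene with an alkyne to a 4H-pyran-4-one.

In both reactions the alpha-oxoketene is one and the same molecule: a phenyl ring with two fluorine atoms is bonded to the carbonyl carbon C3, which bears O9 and is joined through C6 to the ketene carbon C8, and C8 carries O5. The partner in both is a terminal alkyne, with C2 as its end carbon, bearing hydrogen, and C1 as its inner carbon. Two bonds form in each reaction: O9-C1 joins the carbonyl oxygen to the inner alkyne carbon, and C8-C2 joins the ketene carbon to the end alkyne carbon. No bond is drawn as breaking outright. O9-C3 drops to a single bond, C6-C8 drops to a single bond, C3-C6 rises to a double bond, and the triple bond C1-C2 becomes a double bond. The one group that is changed stands on C1: a methyl group in the methyl member, a methoxy group, bonded through its oxygen, in the methoxy member. C1 gains a bond to O9, and the group therefore sits directly on a reacting atom, next to C2. Each product holds a six-membered ring with one oxygen atom in it. The ring runs O9, C3, C6, C8, C2, C1 and back to O9, with O5 as the ketone oxygen on C8, the difluorophenyl ring on C3, and the methyl or methoxy group on C1.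

Both members' barriers are counted from the separated molecules; all barriers here come from one level, B3LYP-D3(BJ)/def2-SVP, in the gas phase; both kinds of energy rest on the geometries computed at B3LYP-D3(BJ)/def2-SVP, and the harmonic frequencies are computed there too; at 1.0 kcal/mol or less a gap counts as too close to call; for the free energies every molecule counts as an ideal gas at 1 atm and 298.15 K; the free energy, unlike the electronic energy, counts that two separate molecules give up free motion to reach one saddle point.

The barriers in electronic energy are 11.7 kcal/mol for the methyl member and 2.5 kcal/mol for the methoxy member: the methoxy member has the lower barrier, by 9.2 kcal/mol.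

For the methyl member the barrier in free energy is 24.0 kcal/mol, for the methoxy member it is 15.1 kcal/mol; between the two lies a gap of 8.9 kcal/mol, the methoxy member being the lower.

Between electronic energy and free energy the two barriers move by +12.3 kcal/mol (the methyl member) and +12.6 kcal/mol (the methoxy member); the gap between the two, counted as the methoxy member's barrier less the methyl member's, changes from -9.2 kcal/mol to -8.9 kcal/mol, by 0.3 kcal/mol.

With 301 pairs of 218 reactions of this class counted, the sizes of the moves have these medians: 12.7 kcal/mol for a barrier, 0.5 kcal/mol for a gap; for eight of ten gaps the move is 0.8 kcal/mol or less; where the gap is called in electronic energy, in 196 pairs, the order holds in free energy in 170, turns in none and is too close to call in 26; the count takes in this pair too.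

When a further pair of the class is taken up, the gap in electronic energy stands for the gap in free energy, give or take 0.8 kcal/mol in eight cases of ten; against a gap's 0.5 kcal/mol, a barrier's own median move is 12.7 kcal/mol: twice as much or more; these numbers are on the change of the kind of energy alone, not on how true the harmonic treatment is.

For this pair the gap's move is 0.3 kcal/mol: within the 0.8 kcal/mol that covers eight cases of ten; and the order stands: the lower barrier is the methoxy member's in electronic energy and in free energy.

How often such an estimate holds was counted on some computed cases of the class; for further cases it may hold less often.

Outside that comparison, on the same geometries, the more reliable ωB97M-V/def2-TZVP gives electronic barriers of 19.4 kcal/mol for the methyl member and 8.9 kcal/mol for the methoxy member.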